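Student: Can you take me through this step, `CCOC(=O)[C:3]1=[N:6][C@@H:2](C)[CH2:4]1>>CCOC(=O)[C:3](/[N:6]=[CH:2]/C)=[CH2:4]`?

Tutor: Gladly, and we begin with the groups on the drawn ring. The four-membered ring is made of C3, N6, C2 and C4. C3 carries the ethyl ester group and is double-bonded to N6. C2 carries a methyl group and one hydrogen, and C4 is a methylene joining C3 and C2. The step drawn here, read from left to right, is a four-electron ring opening of a 1-azetine.

Compare the two sides of the arrow. C4-C2 breaks. C4-C3 rises to a double bond, N6-C2 rises to a double bond, and C3-N6 drops to a single bond. The methyl group and the ester group stay on their carbons. That leaves several open questions. How long is the breaking bond at the saddle point? How far have the other three bonds moved by then? Do C4 and C2 take on charge? How high is the barrier, and where does the step end?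

By bond order is meant the Wiberg bond order in the IAO basis, by charge the IAO charge, at B3LYP-D3(BJ)/def2-SVP.

Take the breaking bond. The optimised structures have C4-C2 at 1.56 Å at the reactant end of the path and C4-C2 at 2.10 Å at the transition state. The saddle point, with a single imaginary frequency of 657i cm-1, has a C4-C2 bond order of 0.57 at the transition state, and C4-C2 has covered 44% of the way to its product bond order. What about the three bonds that change order? There the calculation finds a C4-C3 bond order of 1.31, an N6-C2 bond order of 1.32 and a C3-N6 bond order of 1.53. Where between reactant and product does this structure lie? The transition state is central, and the path runs in one stage.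

Now the two carbons that part company. The calculation places C4 with a charge of -0.29 e at the reactant end of the path beside C4 with a charge of -0.33 e at the transition state. For the other carbon, it places C2 with a charge of 0.03 e at the reactant end of the path beside C2 with a charge of 0.06 e at the transition state.

That brings us to the energies. The level is ωB97X-D/def2-TZVP//B3LYP-D3(BJ)/def2-SVP in the gas phase and the energies are given in electronic energy with zero-point energy, unless something else is named; a barrier is counted from the minimum at the reactant end of the path. The climb to the saddle point comes out as a 32.5 kcal/mol barrier in electronic energy with zero-point energy above the minimum at the reactant end of the path at ωB97X-D/def2-TZVP//B3LYP-D3(BJ)/def2-SVP in the gas phase. The step ends at `C=C(/N=C/C)C(=O)OCC`, with a -5.7 kcal/mol reaction energy in electronic energy with zero-point energy between the minima at the two ends of the path at ωB97X-D/def2-TZVP//B3LYP-D3(BJ)/def2-SVP in the gas phase.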